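Start with the bond that forms and the bond that breaks, and for those you need the step in front of you: `[Pd+:2]([c:6]1c(OCC(O)=O)c(sc1-c1ccsc1)C(O)=O)(<-[OH:3][B-:1](O)(O)[c:4]1ccc(cc1)F)<-[P:5](c1ccccc1)(c1ccccc1)c1ccccc1>>[Pd:2](<-[P:5](c1ccccc1)(c1ccccc1)c1ccccc1)([c:6]1c(-c2ccsc2)sc(c1OCC(O)=O)C(O)=O)([c:4]1ccc(F)cc1)<-[OH:3][B:1](O)O`. The bond Pd2-C4 is completed, and C4-B1 is lost. The source of both energies and geometries is OrbMol v2, which is a neural network potential. Now read the drawing from the metal outward. What sits on palladium at the start? Pd2 carries three groups. The first is a thiophene ring, attached through its carbon C6. One neighbour of C6 carries an oxygen with an acetic acid chain, the other carries a second thiophene, and a carboxylic acid sits on the carbon between the oxygen-bearing carbon and the sulfur. The second group is the hydroxy oxygen O3, which gives both electrons to the metal and is also bonded to boron through O3-B1. And the third? The phosphine is triphenylphosphine, bound through P5. What sits on boron? B1 holds O3, two further hydroxy groups and C4 of a phenyl ring, with fluorine on the carbon across the ring from C4. That fluorophenyl ring is the group on the move, travelling from boron to palladium while O3 stays attached to both atoms. The drawing shows a transmetalation from a bound boronate. Where does C4 stand before it moves? The drawing leaves it out, but C4 bridges B1 and Pd2 from the start. How do the four groups sit around the metal? Around Pd2, C4 faces P5 and O3 faces C6 at the top. Now follow the moving carbon through the three points. What happens on its metal side? Pd2-C4 is 2.32 Å at the outset, 2.15 Å at the top and 2.05 Å at the finish. And on its boron side? At the outset C4-B1 is 1.65 Å, at the top 1.98 Å. What about the link from boron to the oxygen? At the top B1-O3 comes to 1.48 Å; it is 1.56 Å at the outset and 1.40 Å at the finish. How does the angle at the metal open? The angle C4-Pd2-O3 is 67° at the outset, 75° at the top and 89° at the finish. What does the phosphine do meanwhile? At the outset Pd2-P5 is 2.25 Å, at the top 2.30 Å, at the finish 2.36 Å. And the shape at boron? At the top the total of the angles between the oxygens at B1 comes to 343°; it is 329° at the outset and 360° at the finish. The potential was built to copy ωB97M-V with def2-TZVPD. Now, what does the step cost you? Barriers start from the starting form, as gas-phase electronic energy. You pay an 8.1 kcal/mol barrier. The path started from one initial conformer. The step ends 9.7 kcal/mol below its start, which leaves a barrier of 17.8 kcal/mol for the way back. This is one step of the cycle, from a complex treated as already formed.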